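`Cl[C:5]#[N+:6][O-:3].COC(=O)[C:8]#[C:1]c1ccccc1`

We have two bonds to make, C5-C1 and O3-C8, and none to break outright, and the whole reaction on the board is `Cl[C:5]#[N+:6][O-:3].COC(=O)[C:8]#[C:1]c1ccccc1>>COC(=O)[c:8]1[o:3][n:6][c:5](Cl)[c:1]1-c1ccccc1`.

Let us take the partners one at a time. One is `Cl[C:5]#[N+:6][O-:3]`: we read along the chain C5, N6, O3, with chlorine on C5, a triple bond between C5 and N6, the positive formal charge on N6 and the negative formal charge on O3. The other is `COC(=O)[C:8]#[C:1]c1ccccc1`: C1 and C8 are joined by a triple bond, C8 carries the ester group and C1 carries the phenyl ring.

Now we read the right-hand side, `COC(=O)[c:8]1[o:3][n:6][c:5](Cl)[c:1]1-c1ccccc1`. It holds a five-membered ring. Walking round that ring we meet O3, N6, C5, C1, C8 and then O3 again. Chlorine is still on C5, the phenyl ring is still on C1 and the ester group is still on C8. C5-N6 and C1-C8, drawn triple on the left, are ring bonds on the right, and N6-O3 is a ring bond as well.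

That much the drawing gives us. The energies and the distances along the way are open, and for those we turn to the calculation.

As drawn, from left to right, this step is a 1,3-dipolar cycloaddition of a nitrile oxide to an alkyne.

We agree on our terms now. What follows is electronic energy at B3LYP-D3(BJ)/def2-SVP in the gas phase wherever nothing else is named, with each barrier counted from the complex of the two partners. By bond order is meant the Wiberg bond order in the IAO basis.

We walk the path from the reactant end, with our eyes on the atom pairs C5 and C1, and O3 and C8: 2% into the stretch of the path in which the bonds change, the electronic energy at B3LYP-D3(BJ)/def2-SVP in the gas phase stands at 9.9 kcal/mol above the complex of the two partners; C5-C1 is 2.52 Å long (bond order 0.07), O3-C8 is 2.54 Å long (0.06).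

How high is the barrier on this path? The calculation finds a barrier in electronic energy above the complex of the two partners at B3LYP-D3(BJ)/def2-SVP in the gas phase that comes to 13.5 kcal/mol. Beside it stands a barrier in electronic energy above the complex of the two partners at ωB97M-V/def2-TZVP//B3LYP-D3(BJ)/def2-SVP in the gas phase that comes to 15.8 kcal/mol.

Where does the transition state lie? The transition state comes at 24% of the stretch of the path in which the bonds change.

How far have the two forming bonds come at the transition state? The two forming bonds have made 18% of their change in bond order at the transition state, on average: by that measure (under 40% early, over 60% late) it is early; where it lies on the way, in per cent of the stretch, is another measure.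

Along the path the bonds change in one stage.

We look again at C5 and C1, and at O3 and C8, in the closing part of the stretch: 98% into the stretch of the path in which the bonds change, the electronic energy at B3LYP-D3(BJ)/def2-SVP in the gas phase stands at 54.8 kcal/mol below the complex of the two partners; C5-C1 is 1.49 Å long (bond order 1.14), O3-C8 is 1.48 Å long (1.03).

At 98% of that stretch the path is not yet at its end: the energy there lies 26.9 kcal/mol above the minimum at the product end of the path. For the step as a whole we have a reaction energy in electronic energy between the minima at the two ends of the path at B3LYP-D3(BJ)/def2-SVP in the gas phase that comes to -81.7 kcal/mol.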